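`O=[C:6]1[CH2:1][C:4](c2ncco2)=[C:2](c2ccccc2)[CH2:9][O:8]1`

Start with the six-membered ring as drawn. C2 carries a phenyl group, C4 carries an oxazolyl group, and a double bond joins those two carbons. A methylene carbon stands on either side: C1 next to C4, C9 next to C2. C1 is bonded to the carbonyl carbon C6, and C9 is bonded to the ring oxygen O8. What happens to this ring? Here is the step: `O=[C:6]1[CH2:1][C:4](c2ncco2)=[C:2](c2ccccc2)[CH2:9][O:8]1>>O=[C:6]=[O:8].c1ccc([C:2]([C:4](c2ncco2)=[CH2:1])=[CH2:9])cc1`. The step drawn here, read from left to right, is a retro-hetero-Diels-Alder loss of carbon dioxide from a 3,6-dihydro-2-pyranone to a diene.

Which bonds change? C1-C6 breaks and C9-O8 breaks. C1-C4, C2-C9 and O8-C6 each rise to a double bond, while C4-C2 drops to a single bond.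

How high should the climb be? The forecaster reasoned that both ring bonds would break in one cyclic transition state. It expected the phenyl and oxazolyl groups to conjugate with the new double bonds and to lower the transition state somewhat. It thought their influence would stay limited, since neither stood on a breaking bond. The forecaster reasoned that losing a small stable molecule would still demand synchronous breaking of both bonds. And the overall energy change? The forecaster reasoned that the loss of the two ring bonds would be repaid by the second carbon-oxygen double bond of carbon dioxide and by the new diene. It concluded that the electronic energy would end downhill.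

Now to the calculation. What follows is electronic energy at ωB97M-V/def2-TZVP on geometries from B3LYP-D3(BJ)/def2-SVP in the gas phase wherever nothing else is named, with each barrier counted from the reactant at its lowest located minimum. The calculation finds a barrier in electronic energy above the reactant at its lowest located minimum at ωB97M-V/def2-TZVP//B3LYP-D3(BJ)/def2-SVP in the gas phase that comes to 48.6 kcal/mol. The blind forecast of 44.0 kcal/mol for the barrier in electronic energy above the reactant at its lowest located minimum at ωB97M-V/def2-TZVP//B3LYP-D3(BJ)/def2-SVP in the gas phase came out 4.6 kcal/mol too low.

Is that the only number you can call the barrier? The next stop is a barrier in electronic energy with zero-point energy above the reactant at its lowest located minimum at ωB97M-V/def2-TZVP//B3LYP-D3(BJ)/def2-SVP in the gas phase that comes to 45.8 kcal/mol. Next stands a barrier in enthalpy above the reactant at its lowest located minimum at ωB97M-V/def2-TZVP//B3LYP-D3(BJ)/def2-SVP in the gas phase that comes to 46.0 kcal/mol.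

The free energy of activation is the difference in Gibbs free energy between the saddle point and the reactant, the quantity that sets the rate constant. For this step you get a barrier in free energy (harmonic, 1 atm) above the reactant at its lowest located minimum at ωB97M-V/def2-TZVP//B3LYP-D3(BJ)/def2-SVP in the gas phase that comes to 45.3 kcal/mol. Treating the low modes separately yields a barrier in free energy (low modes after Grimme, 1 atm) above the reactant at its lowest located minimum at ωB97M-V/def2-TZVP//B3LYP-D3(BJ)/def2-SVP in the gas phase that comes to 45.7 kcal/mol.

What if you keep the geometries and change the method? With the saddle point and the minima on both sides kept as optimised at B3LYP-D3(BJ)/def2-SVP, the barrier in electronic energy above the reactant at its lowest located minimum in the gas phase comes to 42.1 kcal/mol at B3LYP-D3(BJ)/def2-SVP, 49.1 kcal/mol at M06-2X/6-311+G(d,p), 45.1 kcal/mol at PBE0-D3(BJ)/def2-TZVP, 50.5 kcal/mol at ωB97X-D/def2-SVP and 48.6 kcal/mol at ωB97M-V/def2-TZVP.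

And a surrounding solvent? Going from the gas phase to a conductor-like polarizable continuum model of toluene at B3LYP-D3(BJ)/def2-SVP, in electronic energy, lowers the barrier, counted from the reactant at its lowest located minimum, by 1.5 kcal/mol. Turning to the other solvent, going from the gas phase to a conductor-like polarizable continuum model of acetonitrile at B3LYP-D3(BJ)/def2-SVP, in electronic energy, lowers the barrier, counted from the reactant at its lowest located minimum, by 3.1 kcal/mol.

Where does the step lead? The path closes with a reaction energy of -2.7 kcal/mol in electronic energy between the minima at the two ends of the path at ωB97M-V/def2-TZVP//B3LYP-D3(BJ)/def2-SVP in the gas phase. You also get a reaction energy of 2.9 kcal/mol in electronic energy between the separate, relaxed molecules of the two sides at ωB97M-V/def2-TZVP//B3LYP-D3(BJ)/def2-SVP in the gas phase. The blind forecast of -6.0 kcal/mol for the reaction energy in electronic energy between the separate, relaxed molecules of the two sides at ωB97M-V/def2-TZVP//B3LYP-D3(BJ)/def2-SVP in the gas phase came out 8.9 kcal/mol too low.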